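Let us start with what is drawn on the board. The dipole is `C[C:5]#[N+:7][O-:1]`: a methyl group sits on C5, C5 is joined to N7, and N7 carries the formal positive charge next to the negative O1. The alkene partner is `CC(=O)O[CH:8]=[C:4](C)C`: C8 bears one hydrogen and the acetoxy group, and C4 bears two methyl groups. In the product `CC(=O)O[C@@H:8]1[C:5](C)=[N:7][O:1][C:4]1(C)C` the bonds C5-C8 and O1-C4 are new bonds. The reacting atoms O1, N7, C5, C8 and C4 make up the ring at the saddle point.

What would one say with the structures alone? The forecaster reasoned that the linear dipole must bend toward the alkene as the new bonds develop. It thought that the two methyl groups on C4 would add to the cost of reaching that bent arrangement. The acetoxy group was expected to give almost no electronic help, so the barrier should lie somewhat above that of an unsubstituted terminal alkene. For the reaction energy, the forecaster argued that trading pi bonds for two sigma bonds in a ring should release a great deal of energy. It expected the neighbouring ring substituents to take some of that back.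

Now we need energies, and a convention for them: what follows is electronic energy at ωB97M-V/def2-TZVP on geometries from B3LYP-D3(BJ)/def2-SVP in the gas phase wherever nothing else is named, with each barrier counted from the separated molecules. For the climb to the saddle point, the calculation gives a 15.0 kcal/mol barrier in electronic energy above the separated molecules at ωB97M-V/def2-TZVP//B3LYP-D3(BJ)/def2-SVP in the gas phase. The blind forecast of 15.0 kcal/mol for the barrier in electronic energy above the separated molecules at ωB97M-V/def2-TZVP//B3LYP-D3(BJ)/def2-SVP in the gas phase came out exactly right, which counts as a hit. On the other side of the saddle point we find a reaction energy of -51.0 kcal/mol in electronic energy between the separate, relaxed molecules of the two sides at ωB97M-V/def2-TZVP//B3LYP-D3(BJ)/def2-SVP in the gas phase. As for that number, the blind forecast of -40.0 kcal/mol for the reaction energy in electronic energy between the separate, relaxed molecules of the two sides at ωB97M-V/def2-TZVP//B3LYP-D3(BJ)/def2-SVP in the gas phase came out 11.0 kcal/mol too high.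

From where do we count? The two partners can form a complex on the way in, and from that zero the same saddle point shows a 21.9 kcal/mol barrier in electronic energy above the complex of the two partners at ωB97M-V/def2-TZVP//B3LYP-D3(BJ)/def2-SVP in the gas phase. At the level of the geometries, counted from the complex of the two partners the barrier in electronic energy at B3LYP-D3(BJ)/def2-SVP in the gas phase is 9.2 kcal/mol higher than counted from the separated molecules. The depth of the complex is no sharp number here: in a double-zeta basis close partners borrow each other's basis functions, and that lowers both the complex and the transition state by a few kcal/mol against the separated molecules.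

Next we keep the geometries and change the level. Side by side, on the geometries optimised at B3LYP-D3(BJ)/def2-SVP, the saddle point's and those of the minima on both sides, the barrier in electronic energy above the separated molecules in the gas phase comes to 10.5 kcal/mol at B3LYP-D3(BJ)/def2-SVP, 14.2 kcal/mol at M06-2X/6-31G(d), 11.3 kcal/mol at PBE0-D3(BJ)/def2-SVP, 17.9 kcal/mol at ωB97X-D/def2-TZVP and 15.0 kcal/mol at ωB97M-V/def2-TZVP. Two of the shifts we write out: set against B3LYP-D3(BJ)/def2-SVP, PBE0-D3(BJ)/def2-SVP//B3LYP-D3(BJ)/def2-SVP moves the barrier, counted from the separated molecules, by 0.8 kcal/mol, which counts as about the same, both in electronic energy in the gas phase, and set against B3LYP-D3(BJ)/def2-SVP, ωB97X-D/def2-TZVP//B3LYP-D3(BJ)/def2-SVP raises the barrier, counted from the separated molecules, by 7.4 kcal/mol, both in electronic energy in the gas phase.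

The medium comes at the end. For toluene, going from the gas phase to the SMD (solvation model based on density) continuum model of toluene at B3LYP-D3(BJ)/def2-SVP, in electronic energy, raises the barrier, counted from the separated molecules, by 2.3 kcal/mol. For acetonitrile, going from the gas phase to the SMD (solvation model based on density) continuum model of acetonitrile at B3LYP-D3(BJ)/def2-SVP, in electronic energy, raises the barrier, counted from the separated molecules, by 2.7 kcal/mol.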